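`C[B-:9](C)([CH2:7][CH:1]=[CH2:6])[N+:8](C(F)F)=[CH2:3]`

C6-C3 has to form and C7-B9 has to break in this step: `C[B-:9](C)([CH2:7][CH:1]=[CH2:6])[N+:8](C(F)F)=[CH2:3]>>C[B:9](C)[N:8](C(F)F)[CH2:3][CH2:6][CH:1]=[CH2:7]`. As drawn, from left to right, this step is a transfer of the allyl group from boron to the imine carbon within the adduct of an allylborane with an imine, over a ring of six, giving an aminoborane. What does the reactant `[CH2:6]=[CH:1][CH2:7][B-:9](C)(C)[N+:8](=[CH2:3])C(F)F` look like around those atoms? B9 carries the formal negative charge and has four neighbours: two methyl groups, the allyl chain through C7, and N8. N8 carries the formal positive charge, a difluoromethyl group and a double bond to C3, a methylene end. And where is the double bond of the allyl chain? You find it between C1 and C6, with C6 as the terminal methylene and C7 as the carbon on boron. Now take the changes one by one. C6-C3 forms and C7-B9 breaks. C6-C1 drops to a single bond, C1-C7 rises to a double bond, and N8-C3 drops to a single bond. What is new in the product `[CH2:7]=[CH:1][CH2:6][CH2:3][N:8]([B:9](C)C)C(F)F`? You have a chain of four carbons on N8, running from C3 through C6 and C1 to a terminal double bond at C7, and B9 now has three neighbours, with no formal charge left on B9 or N8. Counted from the reactant at its lowest located minimum: electronic energies, gas phase, geometries from B3LYP-D3(BJ)/def2-SVP throughout. The transition state computed for this step is a boat. 3.9 kcal/mol at B3LYP-D3(BJ)/def2-SVP, 5.2 kcal/mol at B3LYP-D3(BJ)/def2-TZVP: this step's barrier moves by +1.3 kcal/mol between the two. Computed alike, 192 steps of its class show a median move of +1.4 kcal/mol; eight of ten moves range from +1.0 kcal/mol to +1.9 kcal/mol: this step lies inside that span. On a next step computed alike the B3LYP-D3(BJ)/def2-SVP barrier and the class's median together estimate the barrier that B3LYP-D3(BJ)/def2-TZVP would give, allowance 0.5 kcal/mol: in eight of ten cases or more a counted step stayed within the allowance. If nothing is added, this step's barrier at B3LYP-D3(BJ)/def2-SVP is 1.3 kcal/mol off the one at B3LYP-D3(BJ)/def2-TZVP; the class's median added gives a sum of 5.3 kcal/mol, 0.1 kcal/mol away: within the allowance. This step belongs to the 192 steps counted.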